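What can be said of this step before any energy is named? Start with what is drawn: `O=[CH:5]/[C:9](O)=[CH:2]\[OH:8]>>O[C:9]#[CH:2].O=[CH:5][OH:8]`. In the reactant, C9 carries a hydroxyl group and the formyl carbon C5, and a double bond joins C9 to C2. C2 carries the hydroxyl oxygen O8, and C5 carries its doubly bound oxygen. The products are two separate molecules. One holds C9 and C2 joined by a triple bond, with the hydroxyl group still on C9. The other holds C5 with its doubly bound oxygen and with O8 now attached. So C5-O8 forms, C9-C5 breaks, C2-O8 breaks, and C9-C2 rises to a triple bond. One oxygen changes carbons while the two carbons part.

At the saddle point the reacting atoms form a ring of four atoms. That saddle point and the minima on both sides were optimised at B3LYP-D3(BJ)/def2-SVP, and every other level here is a single point on those structures. A sceptic has to ask two things of any barrier: how high is it at this level, and how far does the number differ at another level? The same questions apply to the energy between the two ends of the path.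

The level is B3LYP-D3(BJ)/def2-SVP in the gas phase and the energies are given in electronic energy, unless something else is named; a barrier is counted from the minimum at the reactant end of the path. For the step at hand, the calculation finds an 86.0 kcal/mol barrier in electronic energy above the minimum at the reactant end of the path at B3LYP-D3(BJ)/def2-SVP in the gas phase. What separates the two ends of the path? Here the answer is a 25.3 kcal/mol reaction energy in electronic energy between the minima at the two ends of the path at B3LYP-D3(BJ)/def2-SVP in the gas phase.

How far does the barrier differ once the dispersion term is taken off? With that term gone, the calculation has an 86.4 kcal/mol barrier in electronic energy above the minimum at the reactant end of the path at B3LYP/def2-SVP//B3LYP-D3(BJ)/def2-SVP in the gas phase. The same single point brings a 24.1 kcal/mol reaction energy in electronic energy between the minima at the two ends of the path at B3LYP/def2-SVP//B3LYP-D3(BJ)/def2-SVP in the gas phase. At B3LYP-D3(BJ)/def2-SVP, in electronic energy, the D3(BJ) dispersion term moves the barrier, counted from the minimum at the reactant end of the path, by 0.4 kcal/mol, which counts as about the same.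

One level remains, and it changes functional and basis set at once. What does it make of the same structures? This single point comes to an 87.6 kcal/mol barrier in electronic energy above the minimum at the reactant end of the path at M06-2X/def2-TZVP//B3LYP-D3(BJ)/def2-SVP in the gas phase. For the two ends of the path it has a 21.8 kcal/mol reaction energy in electronic energy between the minima at the two ends of the path at M06-2X/def2-TZVP//B3LYP-D3(BJ)/def2-SVP in the gas phase. Going from B3LYP-D3(BJ)/def2-SVP to M06-2X/def2-TZVP//B3LYP-D3(BJ)/def2-SVP, in electronic energy in the gas phase, raises the barrier, counted from the minimum at the reactant end of the path, by 1.6 kcal/mol.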